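Which bonds have to be broken and which made in the step `COC(OC)[C@@H:9]1[CH2:8][C@@H:7]2[CH:2]=[CH:3][C@H:5]1[CH:11]=[CH:10]2>>COC(OC)[CH:9]=[CH2:8].[cH:7]1[cH:2][cH:3][cH:5][cH:11][cH:10]1`? As drawn, from left to right, this step is a retro-Diels-Alder loss of an alkene from a bicyclooctadiene to an arene. C7-C8 and C5-C9 are the two bonds that break; no new connection between two atoms is made, and every other change is one of bond order. The reactant has a bicyclic skeleton of eight ring carbons. C7 and C5 are its two bridgeheads, each holding one hydrogen, and three two-carbon bridges join them: C2-C3 and C11-C10, each drawn as a double bond, and the saturated C9-C8. Each pair of bridges, with C7 and C5, closes a six-membered ring. C8 is a methylene carbon bonded to C7 and C9. C9 holds one hydrogen and the one substituent of the skeleton, a dimethoxymethyl group, whose central carbon bears two methoxy groups and one hydrogen. That group stands on C9 and its own bonds stay as drawn.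

Breaking C7-C8 and C5-C9 detaches the bridge of C8 and C9 from the skeleton. C9-C8 rises to a double bond. C7-C2, C7-C10, C3-C5 and C5-C11, all single in the reactant, gain double-bond character. C2-C3 and C11-C10 become ring bonds of the same drawn kind as those four. New on the right are a benzene ring of C7, C2, C3, C5, C11 and C10, in which C7 and C5 each bear one hydrogen, and a terminal alkene, with C8 as its methylene end and C9 bearing one hydrogen and the dimethoxymethyl group.

Gas phase, electronic energies, barriers from the reactant at its lowest located minimum; the geometries come from B3LYP-D3(BJ)/def2-SVP. The barrier of this step: 28.5 kcal/mol at B3LYP-D3(BJ)/def2-SVP; 26.0 kcal/mol at B3LYP-D3(BJ)/def2-TZVP; the move, -2.5 kcal/mol. Eight of ten of the 78 steps of its class computed alike show a move between -2.8 kcal/mol and -2.1 kcal/mol, with a median of -2.5 kcal/mol: this step lies inside that span. In eight of ten or more of these steps the class's median, added to the barrier at B3LYP-D3(BJ)/def2-SVP, gave the barrier at B3LYP-D3(BJ)/def2-TZVP to within 0.4 kcal/mol: on a next step of the class computed alike allow for that much. For this step too the sum came within the allowance: 26.0 kcal/mol, 0.0 kcal/mol from its barrier at B3LYP-D3(BJ)/def2-TZVP. B3LYP-D3(BJ)/def2-TZVP puts this step's barrier too low: on the same geometries ωB97M-V/def2-TZVP gives 35.4 kcal/mol.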